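How high is the barrier to this turn? I go to the drawings for a start. Compound P: `c1(ccc(/C=C/C(=O)OC(C)(C)C)cc1)[CH2:2][N:6]([c:4]1cccc(c1)/C=C/C(OC)=O)[C:1]([c:5]1ccco1)=[O:3]`. Compound Q: `c1coc2c1c([c:13](cc2OC)[CH2:8][N:10]([c:12]1cccc(n1)Br)[C:9]([CH:11]=C)=[O:7])OC`. Both geometries and energies stem from the neural network potential OrbMol v2. I take its numbers as they stand, and I begin with the atoms. The step, each time, is a rotation around the carbon-nitrogen bond of an N-aryl amide.

I read the axis of compound P first. C1 carries O3 and a furan ring through C5. N6 carries C2, a methylene, and C4, a carbon of a benzene ring. Compound Q has the same layout. C9 carries O7 and a vinyl group through C11. N10 carries C8, a methylene on a benzofuran, and C12, a pyridine carbon beside the ring nitrogen. Neither amide nitrogen carries a hydrogen. Each carbonyl oxygen has a side, and each nitrogen has two groups to put there. At the axis, then, a furan ring faces a vinyl group, and a benzene ring faces a pyridine ring.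

The molecules differ in more than the groups beside the axis. The ring on C4 carries a methyl ester arm, and the ring on C2 carries a tertiary butyl ester arm. The benzofuran holds methoxy groups on its benzene ring, and the pyridine holds a bromine on the far side of its ring nitrogen.

Which group sits beside the oxygen at each end? The side of O3 of compound P is held by C2 in the first minimum and by C4 in the second minimum. C12 and C8 of compound Q trade places: C12 is on the side of O7 in the first minimum, C8 in the second minimum. How does the axis bond behave along the way? In the first minimum C1-N6 of compound P is 1.37 Å, at the saddle point 1.43 Å, in the second minimum 1.37 Å. C9-N10 of compound Q goes from 1.39 Å in the first minimum to 1.44 Å in the transition state and to 1.40 Å in the second minimum. What else turns? A turn about C1-C5 of compound P comes with the motion. A turn about C11-C9 of compound Q comes with the motion. A turn about C8-C13 of compound Q comes with the motion.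

The potential was fitted to ωB97M-V in def2-TZVPD. Now I turn to the energies. Barriers start from the starting minimum, as gas-phase electronic energy. I find a climb of 16.3 kcal/mol to the saddle point for compound P and a saddle point 9.3 kcal/mol above the start for compound Q. A single starting conformer stands behind each barrier. Where does each step finish? The step of compound P ends 4.2 kcal/mol above its start. The end minus the start of compound Q comes to 0.5 kcal/mol, and the two count as level. Each molecule has one located saddle point here, and more may exist. I set the two barriers side by side. From compound Q to compound P the barrier goes up by 7.0 kcal/mol.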